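The forecaster saw the two drawn structures, the bonds that change, the level of theory and the medium; it saw no energy, no length and no bond order from the calculation. The reactant `COC(OC)[CH:5]1[CH:3]=[CH:6][CH:1]=[CH:7]1` is a five-membered carbon ring with two double bonds and one saturated ring carbon, C5, which carries both the dimethoxymethyl group and the hydrogen H5. In the product `COC(OC)[C:5]1=[CH:3][CH:6]=[CH:1][CH2:7]1` the hydrogen stands on the neighbouring ring carbon C7. As drawn, H5-C5 breaks and H5-C7 forms. C5-C3 rises to a double bond, and so does C6-C1. C3-C6 drops to a single bond, and so does C1-C7. The labelled reaction is `COC(OC)[C@@H:5]1[CH:3]=[CH:6][CH:1]=[CH:7]1>>COC(OC)[C:5]1=[CH:3][CH:6]=[CH:1][CH2:7]1`.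

The forecaster reasoned that this is a hydrogen shift around the ring in which the hydrogen would bridge its two carbon termini. It thought the acetal carbon does not conjugate with the diene, so the substituent should perturb the barrier only slightly. The forecaster argued that an alkyl-type group on the carbon that gives up the hydrogen would weaken the breaking bond, and that this should bring the barrier somewhat under that of the parent ring. The forecaster expected the intrinsic symmetry of the transfer to keep the transition state central. Both partial bonds to H5 should be stretched, and the forecaster expected the breaking bond to be slightly the shorter of the two.

The geometry of the saddle point comes first. The optimised reactant has H5-C5 at 1.11 Å at the reactant end of the path, and the stretched bond appears as H5-C5 at 1.31 Å at the transition state. The forecast of 1.38 Å for H5-C5 is 0.07 Å longer than the calculated value and counts as a hit. On the other side of the bridge the calculation finds H5-C7 at 1.32 Å, against H5-C7 at 1.11 Å at the product end of the path. For this new bond, the blind forecast of 1.42 Å for H5-C7 at the transition state is 0.10 Å longer than the calculated value and counts as a hit. The motion across the saddle point has a single imaginary frequency of 1169i cm-1.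

How far the bonds have come is a question of bond orders; charges are IAO charges and bond orders are Wiberg bond orders in the IAO basis, at B3LYP-D3(BJ)/def2-SVP. The hydrogen is bound by an H5-C5 bond order of 0.43 at the transition state and an H5-C7 bond order of 0.43. In terms of progress, H5-C5 has made 52% of its change in bond order, and H5-C7 has made 47% of its change in bond order. Around the ring the computed values are a C5-C3 bond order of 1.34 and a C3-C6 bond order of 1.46. The other two ring bonds that change show a C6-C1 bond order of 1.45 and a C1-C7 bond order of 1.38. As to where the saddle point lies on the path, the blind forecast that the transition state would be central holds: the saddle point is central.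

What remains is the height of the saddle point. A convention is needed here: unless something else is named, an energy here is a free energy (low modes after Grimme, 1 atm) at ωB97M-V/def2-TZVP on geometries from B3LYP-D3(BJ)/def2-SVP in the gas phase, and a barrier is counted from the minimum at the reactant end of the path. The two ends of the path are separated by a -1.3 kcal/mol reaction energy in free energy (low modes after Grimme, 1 atm) between the minima at the two ends of the path at ωB97M-V/def2-TZVP//B3LYP-D3(BJ)/def2-SVP in the gas phase. The shift of H5 has a 23.1 kcal/mol barrier in free energy (low modes after Grimme, 1 atm) above the minimum at the reactant end of the path at ωB97M-V/def2-TZVP//B3LYP-D3(BJ)/def2-SVP in the gas phase. Set against that number, the blind forecast of 24.0 kcal/mol for the barrier in free energy (low modes after Grimme, 1 atm) above the minimum at the reactant end of the path at ωB97M-V/def2-TZVP//B3LYP-D3(BJ)/def2-SVP in the gas phase lies 0.9 kcal/mol over the calculated value and counts as a hit.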